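What can be read off the drawing before any number is asked for? The reactant is `C/[CH:4]=[C:3](/O)[N:7](N)[C:9](=O)O`. C4 carries a methyl group and a hydrogen and is drawn with a double bond to C3. C3 bears a hydroxyl group and is bonded to N7. N7 carries an amino group and the carboxyl carbon C9.

Which bonds must change? In the product of channel 2, `C[C@@H:4]([C:9](=O)O)/[C:3](O)=[N:7]\N`, C9 sits on C4. C9-C4 forms and N7-C9 breaks. N7-C3 rises to a double bond, and C3-C4 drops to a single bond. The four reacting atoms C4, C3, N7 and C9 form a ring of four at the saddle point. Channel 1 gives `C[CH:4]([C:9](=O)O)/[C:3](O)=[N:7]/N`, with the same four changes and the same ring size. What separates the channels in the drawings is the configuration written at the new double bond between C3 and N7, where the amino group on N7 is drawn on one side or the other.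

What would one say from the structures alone? The forecaster reasoned that C9 would have to sit on the same side as C4 at the saddle point, since it was thought to bridge N7 and C4. The forecaster pictured the amino group turned toward the hydroxyl group on C3, and it reasoned that this arrangement would give the product geometry of channel 1. The forecaster thought that channel 2 would press the amino group toward C4 and the migrating carboxyl group. The forecaster expected that channel 1 would have the clearly lower barrier.

What has to be fixed before an energy can be quoted? As convention, the level is B3LYP-D3/TZVP in the gas phase and the energies are given in electronic energy, unless something else is named; a barrier is counted from the reactant as the data set optimised it on its own. The energies are the RGD1 data set's own, at B3LYP-D3/TZVP; the set assigned each saddle point to its reaction with a trained classifier and reports no path followed from any of them at a DFT level; bond orders and charges are ours, at B3LYP-D3(BJ)/def2-SVP on the data set's geometries.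

How do the two barriers stand? On the barriers themselves: the blind forecast that channel 1 would have the lower barrier does not hold: the barrier in electronic energy at B3LYP-D3/TZVP in the gas phase (above the reactant as the data set optimised it on its own) on channel 1, 47.4 kcal/mol, is higher than that on channel 2, 44.9 kcal/mol. For the difference the calculation gives that the barrier in electronic energy at B3LYP-D3/TZVP in the gas phase (above the reactant as the data set optimised it on its own) of channel 2 lies 2.5 kcal/mol below that of channel 1. On the size of the gap: the blind forecast of 3.0 kcal/mol for the gap by which channel 1 would lie below the other, both barriers taken in electronic energy at B3LYP-D3/TZVP in the gas phase (above the reactant as the data set optimised it on its own), came out 5.5 kcal/mol too large. Within what the calculation covers, channel 2 is favoured over channel 1, of the channels that the data set holds from this reactant.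

Do the products tell the channels apart? The calculation gives that the reaction energy in electronic energy at B3LYP-D3/TZVP in the gas phase (between the molecules of the two sides, each as the data set optimised it on its own) on channel 1, -11.0 kcal/mol, and that on channel 2, -10.7 kcal/mol, are about the same.

What about the saddle points themselves? A definition is needed here: by bond order is meant the Wiberg bond order in the IAO basis, at B3LYP-D3(BJ)/def2-SVP on the data set's geometries. On the position of the saddle points, the transition state is early in both channels. On the changing bonds, the two channels are about the same in the mean share of their change in bond order that the two forming and breaking bonds have made, the share of its change in bond order that C9-C4 has made, the share of its change in bond order that N7-C9 has made and the synchronicity, all at the transition state.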